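`COC(=O)[C:3](C#N)=[N+:2]=[N-:8].N#CC[N:7]=[CH2:6]`

Start with the bonds to make and the bonds to change, by their labels: C3-C6, N8-N7, C3-N2 and C6-N7 in `COC(=O)[C:3](C#N)=[N+:2]=[N-:8].N#CC[N:7]=[CH2:6]>>COC(=O)[C@@:3]1(C#N)[N:2]=[N:8][N:7](CC#N)[CH2:6]1`. As drawn, from left to right, this step is a 1,3-dipolar cycloaddition of a diazo compound to an imine. The diazo compound `COC(=O)[C:3](C#N)=[N+:2]=[N-:8]` carries a methyl ester group and a cyano group on C3, and its nitrogen chain runs from C3 through N2, with the positive formal charge, to N8, with the negative one. In the imine `[CH2:6]=[N:7]CC#N`, C6 is a methylene end double-bonded to N7, and N7 carries a cyanomethyl group. Two bonds form: C3-C6 joins the diazo carbon to the methylene end, and N8-N7 joins the end nitrogen of the diazo group to the imine nitrogen. C3-N2 drops to a single bond, and C6-N7 drops to a single bond. The formal charges on N2 and N8 are gone in the product `COC(=O)[C@:3]1(C#N)[CH2:6][N:7](CC#N)[N:8]=[N:2]1`, where a five-membered ring runs C3, N2, N8, N7, C6 and back to C3. C3 is drawn there with a defined configuration, and N7 has three single bonds, to N8, C6 and the cyanomethyl carbon. The barriers told here are electronic energies, all at B3LYP-D3(BJ)/def2-SVP; nothing was optimised in a solvent model: the gas-phase geometries are kept, and the energy in such a model is computed on them as they are; a barrier is counted from the separated molecules. The barrier of this step is 21.1 kcal/mol in a conductor-like polarizable continuum model of acetonitrile, 19.2 kcal/mol in the SMD (solvation model based on density) continuum model of acetonitrile, a shift of -1.9 kcal/mol with the change of model. Across the 65 steps counted in this class, the shift of the barrier has -0.9 kcal/mol as its median and -1.5 kcal/mol to -0.4 kcal/mol as the span of eight in ten; this step, itself counted, lies below that span. Should a further step of the class come up, the barrier in the conductor-like model of acetonitrile less 0.9 kcal/mol serves as the estimate of the one in the SMD model of acetonitrile; the margin that goes with the estimate is 0.6 kcal/mol (so far does the span reach from its median); the margin takes up the spread of the shift: how near a continuum model comes to a real solvent is another matter; with 0.6 kcal/mol of margin on 0.9 kcal/mol, eight cases of ten share the sign of the shift, while its size runs from -1.5 kcal/mol to -0.4 kcal/mol. For the step at hand, 21.1 kcal/mol less 0.9 kcal/mol gives 20.2 kcal/mol; in the SMD model of acetonitrile the calculation finds 19.2 kcal/mol; the two lie 1.0 kcal/mol apart, outside the margin; without the 0.9 kcal/mol of the rule the gap is 1.9 kcal/mol.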